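Let's walk through this case from what the forecaster had. It could see the structures, the list of bonds that change and the question asked. What could it not see? Any number from the calculation. You start from the same place, with this step: `[O:8]=[C:6]([O:7][C:9](C)([CH3:3])C)N(/C(=C(\S(=O)(=O)C)C#N)N[C@@H]1C(N(CCCC1)CC(=O)N1CCCC1)=O)c1cc2c(cc1)oc(c2)C>>C(N1CCCC[C@H](N/C(N(c2cc3c(cc2)oc(c3)C)[C:6]([OH:8])=[O:7])=C(/S(=O)(C)=O)C#N)C1=O)C(=O)N1CCCC1.C[C:9](=[CH2:3])C`

Read left to right, the step is a loss of isobutene from a tert-butyl carbamate.

Read the reactant with me. C6 is the carbonyl carbon, with O8 as its carbonyl oxygen and O7 as its other oxygen. O7 is bonded to the tertiary carbon C9, and C3 is a methyl carbon on C9 that holds H3. Which bonds change? O8-H3 forms, O7-C9 breaks and C3-H3 breaks. C6-O8 turns into a single bond, while C6-O7 and C9-C3 each rise to a double bond.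

What should the transition state look like? The forecaster reasoned that the tertiary C9 could carry substantial positive charge. It expected the stretch of O7-C9 to outrun the proton transfer. The saddle point should look like a tight ion pair of a tert-butyl cation and a carbamate anion. H3 should sit between C3 and O8, with O8-H3 somewhat longer than a fully formed bond.

And the barrier? The forecaster reasoned that an aryl ring and a strongly electron-poor vinyl group on the carbamate nitrogen would leave it donating less into the carbonyl. That should make the departing fragment a better leaving group and stabilise the developing negative charge. The forecaster judged that this would lower the barrier below that of simple tert-butyl esters. It thought the reduced basicity of the carbonyl oxygen would offset part of the gain.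

Now open the calculation.

The neural network potential OrbMol v2 yielded both geometries and energies. The potential aims to copy ωB97M-V in def2-TZVPD. A small network trained on related steps at the potential's target DFT level corrected the electronic energies. Values are gas-phase electronic energy, measured from the minimum on the reactant side.

How high is the climb? This step has a 39.7 kcal/mol barrier. The blind guess of 36.0 kcal/mol for the barrier lies 3.7 kcal/mol under the calculated value. On the product side you find an energy of reaction of 13.7 kcal/mol, from one end of the path to the other, the products staying together as one complex. One initial conformer lies behind the barrier.

What about the bonds? Take the one that breaks at C9, with an O7-C9 length of 1.47 Å at the path's start. Against that stands O7-C9 measuring 2.36 Å in the transition structure. The guess of 2.30 Å for O7-C9 is 0.06 Å shorter than the calculated value.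

How much bonding is left around O7? The Wiberg bond orders stem from GFN2-xTB. The saddle point has an O7-C9 bond order of 0.11 at the saddle, a C6-O7 bond order of 1.48 and a C6-O8 bond order of 1.37.

Turn now to H3 on its carbon, with C3-H3 of length 1.09 Å in the path's first minimum. Set beside it is C3-H3 measuring 1.25 Å in the transition state, together with a C3-H3 bond order of 0.54. The carbon pair of the alkene shows a C9-C3 bond order of 1.39.

The new bond at the carbonyl oxygen remains. The calculation assigns it an O8-H3 bond order of 0.26. Compare O8-H3 measuring 0.98 Å at the product end of the path with O8-H3 measuring 1.43 Å at the saddle. The forecast of 1.30 Å for O8-H3 is 0.13 Å shorter than the calculated value. Zero-point energy is not part of the electronic energies, while a hydrogen moves in this step.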